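Read the reactant `C[C@H](O[CH3:9])O[CH:3]=[CH2:1]` as it is drawn. One acetal carbon carries a methyl group and two oxygens. One of these oxygens bears the methyl carbon C9, to which H9 is attached. The other oxygen bears a vinyl group, in which C3 is the carbon on oxygen and C1 is the methylene end. The product `C[C@@H]1O[CH2:9][C@H:3]([CH3:1])O1` is a five-membered ring with two oxygens, and each of two ring carbons carries a methyl group.

Setting the two drawings side by side gives the list of changes. C9-H9 breaks. C1-H9 forms, which makes C1 a methyl carbon. C3-C9 forms, and that new bond closes the ring. C1-C3 drops to a single bond. The four reacting atoms C9, H9, C1 and C3 make a ring of four at the saddle point.

What would one expect from the drawings alone? The forecaster pictured a proton-like hydrogen on H9 heading for C1, and it thought that C9 would close onto C3 as the electron-poor carbon of the vinyl ether. The forecaster reasoned that a four-centre hydrogen shift of this kind should be unfavourable in orbital terms, so the barrier was expected to be very high. It thought that the oxygen on C9 would steady whatever partial charge builds up there. The forecaster judged that the tether through the acetal carbon would keep C9 close to C3 at some cost in the geometry. The forecaster argued that the light hydrogen should move easily, so the hydrogen transfer was expected to be further advanced than the carbon-carbon bond. The C3-C9 distance was expected to be long still, and the forecaster thought that C9-H9 would be stretched but not broken.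

Now the saddle point itself. The calculation gives C9-H9 at 1.62 Å and C1-H9 at 1.44 Å and C3-C9 at 2.18 Å at the transition state. For scale, the calculation gives C9-H9 measuring 1.09 Å in the reactant as the data set optimised it, and the ring bond appears as C3-C9 measuring 1.53 Å in the product as the data set optimised it. On the breaking bond: the blind forecast of 1.35 Å for C9-H9 at the transition state is 0.27 Å shorter than the calculated value. On the ring-closing bond: the forecast of 2.20 Å for C3-C9 is 0.02 Å longer than the calculated value and counts as a hit.

Lengths are one yardstick and bond orders are another. In what comes next, by bond order is meant the Wiberg bond order in the IAO basis, by charge the IAO charge, at B3LYP-D3(BJ)/def2-SVP on the data set's geometries. On the bond to hydrogen that is given up: C9-H9 has made 82% of its change in bond order at the transition state. On the two new bonds: C1-H9 has made 30% of its change in bond order, and C3-C9 has made 28% of its change in bond order. The former double bond shows a bond order of 1.14 for C1-C3. On the hydrogen transfer and the ring closure: the blind forecast that C9-H9 would be further along than C3-C9 at the transition state holds: C9-H9 is further along than C3-C9 at the transition state. On the average over the three bonds: the three forming and breaking bonds have made 47% of their change in bond order on average at the transition state, and the transition state is central.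

Does the hydrogen look proton-like at the saddle point? The calculation puts 0.13 e on H9 in the reactant as the data set optimised it and 0.30 e on H9 at the transition state. The carbon that receives it carries -0.37 e on C1 in the reactant as the data set optimised it and -0.54 e on C1 at the transition state. The vibration that belongs to the saddle point appears as a single imaginary frequency of 2153i cm-1.

How high is the climb? For the bookkeeping, energies are given in electronic energy at ωB97X-D3/def2-TZVP in the gas phase, unless something else is named, and a barrier is counted from the reactant as the data set optimised it. Bond orders, charges and any energy named at B3LYP-D3(BJ)/def2-SVP are ours, on the geometries of the data set of Grambow, Pattanaik and Green; the energies at ωB97X-D3/def2-TZVP are that set's own; it checked that the motion of the imaginary mode fits the bonds that change, and it reports no path followed down from the saddle point. The data set lists this step in the opposite direction: the side told here as the reactant is the one that it lists as the product, and the barrier told here is counted from the data set's own energies of the saddle point and of that side. The calculation gives a barrier in electronic energy at ωB97X-D3/def2-TZVP in the gas phase (above the reactant as the data set optimised it) that comes to 89.3 kcal/mol. On that height: the blind forecast of 68.0 kcal/mol for the barrier in electronic energy at ωB97X-D3/def2-TZVP in the gas phase (above the reactant as the data set optimised it) lies 21.3 kcal/mol under the calculated value. For the two sides against each other the calculation gives a reaction energy in electronic energy at ωB97X-D3/def2-TZVP in the gas phase (between the two sides as the data set optimised them) that comes to -22.1 kcal/mol. Opening the ring again meets a 111.4 kcal/mol reverse barrier in electronic energy at ωB97X-D3/def2-TZVP in the gas phase (above the product as the data set optimised it).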